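On the left of `C[CH2:8][OH:9].CS(=O)(=O)/[N:4]=[CH:6]/c1ccccc1>>C[CH:8]=[O:9].CS(=O)(=O)[NH:4][CH2:6]c1ccccc1`, C8 bears a methyl group, the hydroxyl oxygen O9 and H8, while O9 holds H9. C6 bears a phenyl ring and is double-bonded to N4, and N4 carries the sulfonyl group. As drawn, from left to right, this step is an uncatalysed transfer of two hydrogens from an alcohol to an imine. H8-C6 and H9-N4 form, and H8-C8 and O9-H9 break. C8-O9 rises to a double bond and C6-N4 drops to a single bond.

The forecaster pictured both hydrogens moving through one cyclic arrangement. It reasoned that the sulfonyl group would make C6 strongly electrophilic. The forecaster judged that a hydride shift from a saturated alcohol carbon should be intrinsically costly. It thought that reorganising two sigma and two pi bonds in one ring would add to that cost. For the reaction energy, the forecaster argued that a new carbonyl group should be favourable at the expense of a carbon-nitrogen double bond. It expected the loss of benzylic conjugation to trim that gain.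

First the terms of the count: unless the sentence names something else, read every energy as electronic energy at ωB97M-V/def2-TZVP on geometries from B3LYP-D3(BJ)/def2-SVP in the gas phase and every barrier as measured from the separated molecules. The climb itself comes out as a barrier that comes to 28.3 kcal/mol above the separated molecules, in electronic energy at ωB97M-V/def2-TZVP//B3LYP-D3(BJ)/def2-SVP in the gas phase. The blind forecast of 37.0 kcal/mol for the barrier in electronic energy above the separated molecules at ωB97M-V/def2-TZVP//B3LYP-D3(BJ)/def2-SVP in the gas phase turned out 8.7 kcal/mol too high.

The count can also start at the complex of the two partners. That zero gives a barrier that comes to 36.9 kcal/mol above the complex of the two partners, in electronic energy at ωB97M-V/def2-TZVP//B3LYP-D3(BJ)/def2-SVP in the gas phase. How far apart do the two zeros lie? Counted from the complex of the two partners the barrier in electronic energy at B3LYP-D3(BJ)/def2-SVP in the gas phase is 15.9 kcal/mol higher than counted from the separated molecules. The depth of the complex is no sharp number here: in a double-zeta basis close partners borrow each other's basis functions, and that lowers both the complex and the transition state by a few kcal/mol against the separated molecules.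

Now the same geometries at other levels. Side by side, on the geometries optimised at B3LYP-D3(BJ)/def2-SVP, the saddle point's and those of the minima on both sides, the barrier in electronic energy above the separated molecules in the gas phase comes to 17.5 kcal/mol at B3LYP-D3(BJ)/def2-SVP, 29.9 kcal/mol at B3LYP/6-31G(d), 28.2 kcal/mol at M06-2X/def2-TZVP, 27.4 kcal/mol at ωB97X-D/def2-TZVP and 28.3 kcal/mol at ωB97M-V/def2-TZVP. Each shift can be read against the geometry's own level. In electronic energy in the gas phase, the change from B3LYP-D3(BJ)/def2-SVP to B3LYP/6-31G(d)//B3LYP-D3(BJ)/def2-SVP raises the barrier, counted from the separated molecules, by 12.4 kcal/mol. Next, in electronic energy in the gas phase, the change from B3LYP-D3(BJ)/def2-SVP to M06-2X/def2-TZVP//B3LYP-D3(BJ)/def2-SVP raises the barrier, counted from the separated molecules, by 10.7 kcal/mol. Last, in electronic energy in the gas phase, the change from B3LYP-D3(BJ)/def2-SVP to ωB97X-D/def2-TZVP//B3LYP-D3(BJ)/def2-SVP raises the barrier, counted from the separated molecules, by 9.9 kcal/mol.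

Where does the step lead? The path closes with a reaction energy that comes to -4.8 kcal/mol between the minima at the two ends of the path, in electronic energy at ωB97M-V/def2-TZVP//B3LYP-D3(BJ)/def2-SVP in the gas phase. Beside it stands a reaction energy that comes to -1.6 kcal/mol between the minima at the two ends of the path, in electronic energy at B3LYP-D3(BJ)/def2-SVP in the gas phase. The separated molecules show a reaction energy that comes to -6.4 kcal/mol between the separate, relaxed molecules of the two sides, in electronic energy at ωB97M-V/def2-TZVP//B3LYP-D3(BJ)/def2-SVP in the gas phase. The blind forecast of -9.0 kcal/mol for the reaction energy in electronic energy between the separate, relaxed molecules of the two sides at ωB97M-V/def2-TZVP//B3LYP-D3(BJ)/def2-SVP in the gas phase turned out 2.6 kcal/mol too low.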